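Notes for later: start at the reactant end of the path, before any bond has started to change, with the two molecules as drawn: `CC(=O)[CH:7]=[N+:9]=[N-:3].COC[C:2]#[N:6]>>COC[C:2]1=[N:6][N:3]=[N:9][C@@H:7]1C(C)=O`. The step drawn here, read from left to right, is a 1,3-dipolar cycloaddition of a diazo compound to a nitrile.

Reactant side. The diazo compound `CC(=O)[CH:7]=[N+:9]=[N-:3]` has a chain of three atoms, C7, N9 and N3, drawn with two double bonds, C7-N9 and N9-N3. N9 has the formal plus charge and N3 the formal minus charge. C7 carries one hydrogen and an acetyl group, so a ketone carbonyl is bonded straight to this reacting carbon. The nitrile `COC[C:2]#[N:6]` brings its carbon-nitrogen triple bond, C2-N6. C2 carries a methoxymethyl group: a methylene bonded to C2, then the ether oxygen, then a methyl. N6 has nothing on it beyond the triple bond.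

Now the product, `COC[C:2]1=[N:6][N:3]=[N:9][C@@H:7]1C(C)=O`. Walk around its ring from C2: to N6, to N3, to N9, to C7 and back to C2. That makes five ring atoms, and no formal charge is left anywhere. Every atom of both reactants ends up in this one molecule.

Bond by bond: two new bonds form, C7-C2 between the two carbons and N3-N6 between the two nitrogens at the ends. No bond breaks as drawn. C7-N9 drops to a single bond. C2-N6 drops to a double bond. N9-N3 is drawn double on both sides of the arrow.

Substituents at the reacting atoms: C7 keeps its hydrogen and its acetyl group and is drawn in the product with a defined configuration. C2 keeps the methoxymethyl group. N3, N6 and N9 carry no group at all. The acetyl carbonyl and the ether oxygen are drawn unchanged on both sides, and neither group has a bond on the list of changes.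

Between the two ends of the path lies the saddle point, where the reacting atoms C7, C2, N6, N3 and N9 form a ring of five atoms, with the acetyl carbonyl s-trans to the reacting C7-N9 double bond.

Energies are electronic, at B3LYP-D3(BJ)/def2-SVP in the gas phase, counted from the complex of the two partners; how far a bond has come means the share made of its change in Wiberg bond order between the path's two ends. 27.4 kcal/mol up to the saddle point, +3.7 kcal/mol from end to end of the path. The saddle point in numbers: C7-C2 1.96 Å (bond order 0.46) and N3-N6 2.20 Å (bond order 0.33). On the mean the two forming bonds have come 39% of their way at the saddle point; the 53 steps of its class computed alike show a median of 33%, eight of ten between 28% and 37%: this step lies over the upper end of that span. Halved at the median of their reaction energies, -10.0 kcal/mol, these steps show a median of 31% at the saddle points of the more downhill half and of 36% in the other half: in this class the bonds have come less far at the saddle points of the more downhill steps; this step is of the less downhill half. Its class beside two others computed alike, in the order of their median reaction energies; each gives that median and the median of how far the bonds have come at the saddle points: 229 steps of the kind a 1,3-dipolar cycloaddition of a nitrone to an alkyne: -43.2 kcal/mol, 31%; 39 steps of the kind a 1,4-shift of a hydrogen from the syn alkyl group of a carbonyl oxide to its end oxygen: -17.0 kcal/mol, 43%; this step's own class, 53 steps: -10.0 kcal/mol, 33%. In 55 of every 100 steps of this step's class the bond that stands in C7-C2's place is further along at the saddle point than the one in N3-N6's, in 0 the other way round; in 45 the two are level or no call can be made; for this step no call can be made. Eight of ten or more of the steps of this step's class keep within 5 points of its median; allow for as much on a next step of the class; less far the more downhill that next step is.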